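`[N-:1]=[N+:2]=[O:9].Fc1cc(F)cc(C[C:3]#[CH:6])c1`

Notes on this step, read off the drawing. On the alkyne, C3 carries a methylene group that links it to a benzene ring with two fluorines, each meta to that link, and C6, the terminal carbon, carries one hydrogen. The other molecule is nitrous oxide, a three-atom chain with N2 in the middle bearing a formal positive charge, N1 at one end bearing a formal negative charge, and O9 at the other end. Drawn in full: `[N-:1]=[N+:2]=[O:9].Fc1cc(F)cc(C[C:3]#[CH:6])c1>>Fc1cc(F)cc(C[c:3]2[o:9][n:2][n:1][cH:6]2)c1`. As drawn, from left to right, this step is a 1,3-dipolar cycloaddition of nitrous oxide to an alkyne. The product, `Fc1cc(F)cc(C[c:3]2[cH:6][n:1][n:2][o:9]2)c1`, is a single molecule, an oxadiazole carrying the fluorinated benzyl group: a five-membered ring of one oxygen, two nitrogens and two carbons, with no formal charges. Two bonds form, O9-C3 and N1-C6, so each end of the chain joins one alkyne carbon: the oxygen joins the carbon with the methylene, and the terminal nitrogen joins the carbon with the hydrogen. No bond between two atoms is gone: O9-N2, N2-N1 and C3-C6 stand as ring bonds on the product side, and C3-C6 is a triple bond on the alkyne side. All energies are electronic energies in the gas phase; reaction energies are differences between the separate, relaxed molecules of the two sides; both levels are run on one set of geometries, from B3LYP-D3(BJ)/def2-SVP. The reaction energy of this step is -41.8 kcal/mol at B3LYP/def2-SVP, -45.6 kcal/mol at B3LYP-D3(BJ)/def2-SVP; the shift is -3.8 kcal/mol. Within the class, over 56 counted steps, the median shift is -5.3 kcal/mol and eight of ten fall between -6.6 kcal/mol and -4.1 kcal/mol; this step, one of those counted, lies over that span. Given a further step of the class, take 5.3 kcal/mol off the value at B3LYP/def2-SVP, and the result estimates that step's reaction energy at B3LYP-D3(BJ)/def2-SVP; 1.3 kcal/mol is the margin (how far that span reaches from its median); the margin tells how well the one level can stand in for the other in this class, not how accurate either is. For this step the rule yields -41.8 kcal/mol less 5.3 kcal/mol, that is -47.1 kcal/mol; the calculation at B3LYP-D3(BJ)/def2-SVP has -45.6 kcal/mol, 1.5 kcal/mol away, outside the margin.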